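Question: which bonds does the step `COC[C@@H]1C[C@@H:8]2[CH:1]=[C:4](C(=O)OC)[C@H:5]1[O:3][C:7]2=O>>COC[C@@H]1C[CH:8]=[CH:1][C:4](C(=O)OC)=[CH:5]1.O=[C:7]=[O:3]` change, and between which labelled atoms?

In the reactant, C4 carries a methyl ester group and is double-bonded to C1, which carries one hydrogen. C5 carries one hydrogen and the oxygen O3, and its ring neighbour bears a methoxymethyl group. C8 carries one hydrogen and the carbonyl carbon C7, and next to it stands a ring methylene group.

The step drawn here, read from left to right, is a retro-Diels-Alder loss of carbon dioxide from the bicyclic adduct of a 2-pyrone and an alkene.

The reactant holds a six-membered carbocycle with one ring double bond. A lactone bridge spans it from C8 to C5: C7, which also bears the carbonyl oxygen, is bonded to C8, and O3 is bonded to C5 and C7.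

The product side holds two molecules. One is a cyclohexadiene with the methyl ester group and the methoxymethyl group as its substituents; the other is carbon dioxide, built from C7, O3 and the carbonyl oxygen. Two bonds break: C8-C7 and C5-O3. No pair of atoms that is unbonded in the reactant is bonded on the product side. The new features are double bonds: C8-C1 rises to a double bond, C4-C5 rises to a double bond, and O3-C7 rises to a double bond. C1-C4 drops to a single bond. In the cyclohexadiene, C1 and C4 are the inner carbons of the diene and C8 and C5 are its ends, and the ester group stands on the inner carbon C4. C8 and C5 are stereocentres in the reactant as drawn and alkene carbons on the product side.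

Reaction energies are differences between the separate, relaxed molecules of the two sides; one set of geometries, optimised at B3LYP-D3(BJ)/def2-SVP, serves both levels; the comparison is of electronic energies in the gas phase. For this step the calculation gives a reaction energy of -8.0 kcal/mol at B3LYP/def2-SVP and of -0.4 kcal/mol at B3LYP-D3(BJ)/def2-SVP: the reaction energy shifts by +7.6 kcal/mol. For this class (384 counted steps), the median shift is +6.2 kcal/mol, with eight of ten between +5.5 kcal/mol and +7.2 kcal/mol; this step, one of those counted, lies over that span. With a further step of this class in hand, add 6.2 kcal/mol to the value at B3LYP/def2-SVP, and the result estimates its reaction energy at B3LYP-D3(BJ)/def2-SVP, with a margin of 1.0 kcal/mol, that span's farthest reach from its median; the margin tells how well the one level can stand in for the other in this class, not how accurate either is. On this step: -8.0 kcal/mol plus 6.2 kcal/mol gives -1.8 kcal/mol; the calculation at B3LYP-D3(BJ)/def2-SVP has -0.4 kcal/mol; 1.4 kcal/mol apart, outside the margin.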